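What bonds change when the open chain closes in `CC(C)(C)O/[C:8]([CH:5]=[CH2:4])=[CH:1]/[CH:9]=[C:7]=O>>CC(C)(C)O[C:8]1=[CH:5][CH2:4][C:7](=O)[CH:9]=[CH:1]1`, and how high is the barrier of this step?

C7-C4 forms as the one new bond, and no bond breaks. C7-C9, C1-C8 and C5-C4 each drops to a single bond, while C9-C1 and C8-C5 each rises to a double bond.

Read along the reactant, the carbon chain runs C4, C5, C8, C1, C9, C7. C4 is the terminal methylene end, and C5 bears one hydrogen. C8 carries the tert-butoxy group through its oxygen. C1 and C9 each bear one hydrogen, and C7 is the ketene carbon, double-bonded to C9 and to its own oxygen. Double and single bonds thus alternate along the chain. The drawn C1-C8 double bond holds C5 and C9 on the same side, so the chain ends C4 and C7 can reach each other. Joining them closes a ring of six carbons: C7, C4, C5, C8, C1 and C9.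

The reactant has three carbon-carbon double bonds and the product has two, plus the new single bond. In the product, C9-C1 and C8-C5 are those two double bonds. C7 is now a ring ketone carbon, bonded to C4 and C9, and its carbon-oxygen double bond is intact. C4 keeps its two hydrogens and stands as a ring methylene between C5 and C7. No hydrogen moves, and the tert-butoxy group stays on C8. The step is an isomerisation: one molecule goes in, one comes out, and the atoms are the same. What remains is the height of the barrier.

Energies are electronic, at B3LYP-D3(BJ)/def2-SVP; the barrier is counted from the minimum at the reactant end of the path; each number in a solvent rests on single points at the gas-phase geometries and is set against the gas phase; 0.5 kcal/mol or less counts as about the same. For this ring closure the calculation gives a barrier of 7.1 kcal/mol in the gas phase. Acetonitrile lowers the barrier by 0.4 kcal/mol in the conductor-like model and lowers it by 0.6 kcal/mol in SMD: the first counts as about the same as in the gas phase. Toluene lowers the barrier by 0.2 kcal/mol in the conductor-like model and lowers it by 0.5 kcal/mol in SMD: both count as about the same as in the gas phase. In the conductor-like model the barrier comes out about the same in acetonitrile and in toluene: 0.2 kcal/mol apart. Charges are IAO charges. The labelled atoms are the six carbons C1, C4, C5, C7, C8 and C9 of the chain as drawn, and at them C7-C4 forms, C7-C9 drops to a single bond, C1-C8 drops to a single bond, C5-C4 drops to a single bond, C9-C1 rises to a double bond and C8-C5 rises to a double bond. The labelled atoms bear 0.15 e less charge, whatever its sign, at the transition state than at the reactant end of the path. Take 100 steps computed alike whose labelled atoms bear over 0.10 e less charge, signs aside, at the transition state: acetonitrile in the conductor-like model lowers the barrier in 31 of them, leaves it about the same in 35 and raises it in 34; this step is among the 35 with about the same barrier; in SMD acetonitrile lowers this step's barrier.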